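`CCC(=O)/[CH:8]=[CH:4]/[CH2:9][N+:2](C)(C)[O-:3]`

Take C8-O3 and C9-N2, the bonds to be made and broken, and find their atoms in this reaction: `CCC(=O)/[CH:8]=[CH:4]/[CH2:9][N+:2](C)(C)[O-:3]>>CCC(=O)[C@H:8]([CH:4]=[CH2:9])[O:3][N:2](C)C`. As drawn, from left to right, this step is a [2,3]-Meisenheimer rearrangement of an allylic amine oxide.

What do you have on the left? An open chain with a positive nitrogen, N2, which bears two methyl groups, the negative oxygen O3 and the methylene carbon C9. C9 is bonded to C4, and C4 is joined to C8 by a double bond drawn trans. What sits on C8? One hydrogen and a ketone carbonyl that carries an ethyl group.

And what do you have on the right? A molecule with no formal charges, in which the nitrogen bears the two methyl groups and O3. Which bond is new? C8-O3 forms, and it joins the oxygen to the carbon beside the carbonyl. Which bond is gone? C9-N2 breaks, and the nitrogen keeps no bond to the carbon chain. What happens to the double bond? C4-C9 rises to a double bond, and C8-C4 drops to a single bond. You can now read C9 as a methylene end of a vinyl group on C8. With hydrogen, the carbonyl, O3 and C4 around it, C8 is a stereocentre as drawn.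

A reaction energy is the difference between the reactant and the product, each at its lowest located minimum; the two levels differ in how the energy is computed, not in the structures: the geometries are those of B3LYP-D3(BJ)/def2-SVP; all energies are electronic energies in the gas phase. For this step the calculation gives a reaction energy of -12.7 kcal/mol at B3LYP-D3(BJ)/def2-SVP and of -8.7 kcal/mol at B3LYP-D3(BJ)/def2-TZVP: the reaction energy shifts by +4.0 kcal/mol. Among the 33 steps counted for this class, shifts run from +2.6 kcal/mol to +4.3 kcal/mol in eight cases of ten, with a median of +3.7 kcal/mol; among those counted, this step lies inside that span. With a further step of this class in hand, the class's rule gives that step's reaction energy at B3LYP-D3(BJ)/def2-TZVP as the one at B3LYP-D3(BJ)/def2-SVP plus 3.7 kcal/mol, give or take 1.1 kcal/mol, as far as that span reaches from the median; what the margin covers is the shift's spread among the counted steps, not the error of either level. For this step the rule yields -12.7 kcal/mol plus 3.7 kcal/mol, that is -9.0 kcal/mol, where B3LYP-D3(BJ)/def2-TZVP gives -8.7 kcal/mol, 0.3 kcal/mol away, inside the margin.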